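`CC(=O)[N-:8][N+:9](C)=[CH2:7].N#C[CH:5]=[CH2:1]`

What does the group on C5 of the alkene, cyano or methyl, do to the barrier and the transition state of the cycloaddition of `[CH2:7]=[N+:9](C)[N-:8]C(C)=O`?

In `[CH2:7]=[N+:9](C)[N-:8]C(C)=O` an acetyl group sits on N8, and N9 carries a methyl group and the methylene carbon C7. The alkene has an unsubstituted end, C1, and a substituted end, C5, which bears the cyano group in `[CH2:1]=[CH:5]C#N` and the methyl group in `[CH2:1]=[CH:5]C`. The varied group thus sits directly on an atom that gains a bond: C7-C1 forms and N8-C5 forms, while C7-N9 and C1-C5 each drop to a single bond. Both members are treated at an endo transition state.

The forecaster reasoned that the cyano group would lower the alkene's empty orbital and concentrate its largest coefficient on C1. The forecaster mistook C7 for the nucleophilic end, which in this azomethine imine is N8, and so expected C7 to attack C1 with a strong orbital match. The forecaster thought that the methyl group would raise that orbital and weaken the same interaction. The forecaster concluded that the cyano member would have the lower barrier, and it guessed a figure for the gap between the two.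

Unless something else is named, an energy here is an electronic energy at ωB97M-V/def2-TZVP on geometries from B3LYP-D3(BJ)/def2-SVP in the gas phase, and a barrier is counted from the separated molecules. On the direction of the effect, the blind forecast that the cyano member would have the lower barrier holds: the barrier in electronic energy above the separated molecules at ωB97M-V/def2-TZVP//B3LYP-D3(BJ)/def2-SVP in the gas phase for the methyl member, 12.7 kcal/mol, is higher than that for the cyano member, 8.3 kcal/mol. The blind forecast of 5.0 kcal/mol for the gap by which the cyano member would lie below the other, both barriers taken in electronic energy above the separated molecules at ωB97M-V/def2-TZVP//B3LYP-D3(BJ)/def2-SVP in the gas phase, came out 0.6 kcal/mol too large, which counts as a hit. For the change of group, the barrier in electronic energy above the separated molecules at ωB97M-V/def2-TZVP//B3LYP-D3(BJ)/def2-SVP in the gas phase of the cyano member lies 4.4 kcal/mol below that of the methyl member. A second pair of barriers comes with the geometries themselves: the barrier in electronic energy above the separated molecules at B3LYP-D3(BJ)/def2-SVP in the gas phase for the cyano member, 1.6 kcal/mol, is lower than that for the methyl member, 7.0 kcal/mol.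

Now the two transition states, where by bond order is meant the Wiberg bond order in the IAO basis, by charge the IAO charge, at B3LYP-D3(BJ)/def2-SVP. The varied group stands on C5. The bond to ask about next is N8-C5, and here the share of its change in bond order that N8-C5 has made at the transition state of the cyano member, 20%, is smaller than that at the transition state of the methyl member, 26%. At the other end of the alkene the bond in question is C7-C1, and the share of its change in bond order that C7-C1 has made at the transition state of the methyl member, 36%, and that at the transition state of the cyano member, 37%, are about the same. The transition state is early in both members.

The step ends at `CC(=O)N1[C@H](C#N)CCN1C` for the cyano member and at `CC(=O)N1[C@@H](C)CCN1C` for the methyl member. On the energy of that closing, the reaction energy in electronic energy between the separate, relaxed molecules of the two sides at ωB97M-V/def2-TZVP//B3LYP-D3(BJ)/def2-SVP in the gas phase for the methyl member, -50.9 kcal/mol, is lower than that for the cyano member, -45.0 kcal/mol.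

The charges on the reacting atoms remain. On the carbon that bears the group, the charge on C5 at the transition state of the cyano member, -0.16 e, is more negative than that at the transition state of the methyl member, -0.06 e. At its partner in the new bond, the charge on N8 at the transition state of the cyano member, -0.30 e, is more positive than that at the transition state of the methyl member, -0.33 e. At the methylene end of the alkene, the charge on C1 at the transition state of the methyl member, -0.33 e, is more negative than that at the transition state of the cyano member, -0.28 e.

Does the charge on C1 go along with the barrier in this pair?

In this pair the lower barrier in electronic energy above the separated molecules at ωB97M-V/def2-TZVP//B3LYP-D3(BJ)/def2-SVP in the gas phase goes with the less negative charge on C1 at the transition state.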